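The question is which bonds change in the step `C=[C:6]1[O:4][C:7](=O)[CH:8]1C>>C=[C:6]=[CH:8]C.O=[C:7]=[O:4]` and what barrier that step has. As drawn, C6 carries a methylene group outside the ring, C7 carries a carbonyl oxygen, and C8, bonded to both C6 and C7, carries a methyl group and one hydrogen. A class here gathers steps in which the same bonds change; in this step a carbon-carbon bond breaks, a carbon-oxygen bond breaks, a carbon-carbon single bond becomes a double bond and a carbon-oxygen single bond becomes a double bond; its fellow members are steps that start from one molecule, from two public data sets, recomputed here. The sorting looks at the changing bonds and at which of them share an atom, at nothing beyond in the molecule; the members hold up to 9 non-hydrogen atoms. The reactant `C=[C:6]1[O:4][C:7](=O)[CH:8]1C` is a lactone whose four-membered ring holds C6, O4, C7 and C8. O4 is both the ester oxygen of C7 and the enol oxygen of C6. Two bonds break, C8-C7 and C6-O4, and they are opposite edges of the ring. C8-C6 rises to a double bond, and C7-O4 rises to a double bond. The four-membered ring is gone, and two molecules stand in its place. The product `C=[C:6]=[CH:8]C` is an allene: C6 now bears two double bonds and no oxygen, and C8 bears a double bond to C6 in place of its bond to C7. The product `O=[C:7]=[O:4]` is carbon dioxide: C7 now bears two double bonds to oxygen and no carbon, and O4 bears a double bond to C7 alone. B3LYP-D3(BJ)/def2-SVP for energies, geometries and harmonic frequencies alike, an ideal gas at 298.15 K and 1 atm; in this class one molecule passes through the saddle point, and barriers count from the minimum at the reactant end of the path. Zero-point energy, thermal enthalpy and entropy all change on the way up; the first two changes, and minus the temperature times the third, make the electronic barrier a free energy of activation. A correction of -3.9 kcal/mol leads from this step's barrier of 48.0 kcal/mol in electronic energy to 44.1 kcal/mol in free energy. A lone molecule gives up neither its translation nor much of its rotation on the way up, so the entropy term stays small: -1.1 kcal/mol. Counted over 90 of the class's steps, the correction has a median of -3.5 kcal/mol; the middle four fifths reach from -4.6 kcal/mol to -2.7 kcal/mol; the step told here lies inside that range. A margin of 1.1 kcal/mol around the electronic barrier less 3.5 kcal/mol took in at least four in five of these steps: keep it for a further step. Tried on this step: 48.0 kcal/mol with 3.5 kcal/mol taken off comes to 44.5 kcal/mol; the calculation gives 44.1 kcal/mol: 0.4 kcal/mol off, inside the margin.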